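In `[CH3:9][OH:8].COC[C:1](c1ccccc1)=[O:6]>>[CH2:9]=[O:8].COC[C@@H:1](c1ccccc1)[OH:6]`, the carbonyl carbon C1 of the ketone bears a phenyl ring and a methoxymethyl group, and the other partner offers H9 on C9 and H8 on O8. The bonds H9-C9 and O8-H8 break, the bonds H9-C1 and H8-O6 form, C9-O8 rises to a double bond and C1-O6 drops to a single bond. As drawn, from left to right, this step is an uncatalysed transfer of two hydrogens from an alcohol to a carbonyl group.

The forecaster reasoned that conjugation of the phenyl ring with the carbonyl would favour the ketone over the alcohol. It expected methanol to be a poor hydride donor because the step would cost a strong carbon-hydrogen bond and would leave a high-energy carbonyl compound. The forecaster concluded that the step should be uphill. The forecaster pictured both hydrogens moving in one concerted motion through a cyclic arrangement. It reasoned that the carbonyl would be only partly activated by the incoming proton; it expected the conjugation of the aryl ketone to add slightly to the barrier.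

An energy scale is needed at this point. The setting, unless another is named: electronic energy, ωB97M-V/def2-TZVP//B3LYP-D3(BJ)/def2-SVP, the gas phase, with a barrier measured from the separated molecules. The calculation places the saddle point at a barrier of 31.4 kcal/mol above the separated molecules, in electronic energy at ωB97M-V/def2-TZVP//B3LYP-D3(BJ)/def2-SVP in the gas phase. As to the climb itself, the blind forecast of 42.0 kcal/mol for the barrier in electronic energy above the separated molecules at ωB97M-V/def2-TZVP//B3LYP-D3(BJ)/def2-SVP in the gas phase came out 10.6 kcal/mol too high.

The same saddle point can be quoted in other kinds of energy. With zero-point energy, the computed climb is a barrier of 28.5 kcal/mol above the separated molecules, in electronic energy with zero-point energy at ωB97M-V/def2-TZVP//B3LYP-D3(BJ)/def2-SVP in the gas phase. Enthalpy gives a barrier of 27.5 kcal/mol above the separated molecules, in enthalpy at ωB97M-V/def2-TZVP//B3LYP-D3(BJ)/def2-SVP in the gas phase. The harmonic treatment of free energy yields a barrier of 40.1 kcal/mol above the separated molecules, in free energy (harmonic, 1 atm) at ωB97M-V/def2-TZVP//B3LYP-D3(BJ)/def2-SVP in the gas phase. Treating the low modes after Grimme yields a barrier of 40.6 kcal/mol above the separated molecules, in free energy (low modes after Grimme, 1 atm) at ωB97M-V/def2-TZVP//B3LYP-D3(BJ)/def2-SVP in the gas phase. The standard state of a free energy for dissolved molecules is the reference concentration at which every species is taken to be present. On the molar standard state, the free energy stands at a barrier of 38.8 kcal/mol above the separated molecules, in free energy (low modes after Grimme, 1 M) at ωB97M-V/def2-TZVP//B3LYP-D3(BJ)/def2-SVP in the gas phase.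

From where is the climb counted? The two partners also form a complex, and from that minimum the calculation has a barrier of 37.3 kcal/mol above the complex of the two partners, in electronic energy at ωB97M-V/def2-TZVP//B3LYP-D3(BJ)/def2-SVP in the gas phase. The corresponding free energy comes to a barrier of 34.5 kcal/mol above the complex of the two partners, in free energy (low modes after Grimme, 1 M) at ωB97M-V/def2-TZVP//B3LYP-D3(BJ)/def2-SVP in the gas phase. Counted from the complex of the two partners the barrier in electronic energy at B3LYP-D3(BJ)/def2-SVP in the gas phase is 10.3 kcal/mol higher than counted from the separated molecules. The depth of the complex is no sharp number here: in a double-zeta basis close partners borrow each other's basis functions, and that lowers both the complex and the transition state by a few kcal/mol against the separated molecules.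

The step ends on the side of the alcohol and the new carbonyl compound. The step has a 7.3 kcal/mol reaction energy between the separate, relaxed molecules of the two sides, in electronic energy at ωB97M-V/def2-TZVP//B3LYP-D3(BJ)/def2-SVP in the gas phase. The blind forecast of 7.0 kcal/mol for the reaction energy in electronic energy between the separate, relaxed molecules of the two sides at ωB97M-V/def2-TZVP//B3LYP-D3(BJ)/def2-SVP in the gas phase came out 0.3 kcal/mol too low, which counts as a hit. The path has a 5.5 kcal/mol reaction energy between the minima at the two ends of the path, in electronic energy at ωB97M-V/def2-TZVP//B3LYP-D3(BJ)/def2-SVP in the gas phase. The same path carries an 8.4 kcal/mol reaction energy between the minima at the two ends of the path, in electronic energy at B3LYP-D3(BJ)/def2-SVP in the gas phase.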